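Shown `C[C:3]#[N+:6][S-:2].CC(=O)O[C:1]1=[CH:4]CCC1>>CC(=O)O[C@@:1]12CCC[C@@H:4]1[C:3](C)=[N:6][S:2]2`, the forecaster pictured a linear dipole adding across the double bond of an enol ester.

As drawn, from left to right, this step is a 1,3-dipolar cycloaddition of a nitrile sulfide to an alkene.

Partner A is `C[C:3]#[N+:6][S-:2]`, which bears S2, C3 and N6, and partner B is `CC(=O)O[C:1]1=[CH:4]CCC1`, which bears C1 and C4.

Which atoms have to meet? As drawn, C3 joins C4, the ring carbon of the alkene that carries a hydrogen, and S2 joins C1, the ring carbon that carries the ester oxygen. C3-N6 is drawn triple on the left and double on the right. C4-C1 is drawn double on the left and single on the right. A new ring closes through S2, C1, C4, C3 and N6.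

How should the two ends pair up? The forecaster reasoned that the ester oxygen on C1 would push electron density toward C4. It expected C1 to carry a partial positive charge. It thought of C3 as the electrophilic end of the dipole and of S2 as the soft, polarizable end. The pairing of C3 with C4 and of S2 with C1 should then be the natural one.

How long should the new bonds be at the saddle point? The forecaster reasoned that the electronic match would draw the two carbon atoms into close contact. It expected the large sulfur atom to bind C1 from a longer distance, since a bond to sulfur should be intrinsically longer.

What should the climb cost? The forecaster reasoned that the price would lie in bending the dipole and pyramidalizing the alkene carbons, offset by growing orbital overlap. It thought the high energy of the weakly stabilized dipole would keep the intrinsic barrier down. It assumed that the entropy of forming the complex would already be partly paid.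

What should the transition state look like? The forecaster pictured forming bonds that would still be long, beside a dipole that would be substantially bent. It concluded that the transition state should be central.

Now the calculation, and the shape of the path. The path runs in one stage.

What do the new bonds measure? The path ends with C3-C4 measuring 1.51 Å at the product end of the path. The optimised saddle point has C3-C4 measuring 2.13 Å at the transition state. The forecast of 2.18 Å for C3-C4 came out 0.05 Å too long, which counts as a hit.

The sulfur end comes next. Its bond finishes with S2-C1 measuring 1.86 Å at the product end of the path. The saddle point has S2-C1 measuring 2.85 Å at the transition state. The forecast of 2.60 Å for S2-C1 came out 0.25 Å too short.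

How far has the bonding moved at that point? By bond order is meant the Wiberg bond order in the IAO basis, by charge the IAO charge, at B3LYP-D3(BJ)/def2-SVP. The two new bonds stand at a bond order of 0.34 for C3-C4 at the transition state and a bond order of 0.22 for S2-C1. The two drawn multiple bonds stand at a bond order of 2.17 for C3-N6 and a bond order of 1.51 for C4-C1. C3-C4 has covered 34% of the way to its product bond order, and S2-C1 has covered 24% of the way to its product bond order. The two forming bonds have made 29% of their change in bond order on average, with a synchronicity of 0.82 at the transition state. The blind forecast that the transition state would be central does not hold: the saddle point is early.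

Energies enter here. What follows is free energy (harmonic, 1 atm) at ωB97M-V/def2-TZVP on geometries from B3LYP-D3(BJ)/def2-SVP in the gas phase wherever nothing else is named, with each barrier counted from the complex of the two partners.

Which pair of frontier orbitals stands closest across the two partners? Partner A offers the HOMO of partner A at -5.7 eV at B3LYP-D3(BJ)/def2-SVP and the LUMO of partner A at -0.2 eV at B3LYP-D3(BJ)/def2-SVP. Partner B offers the HOMO of partner B at -6.3 eV at B3LYP-D3(BJ)/def2-SVP and the LUMO of partner B at -0.3 eV at B3LYP-D3(BJ)/def2-SVP. The gap from the HOMO of partner A to the LUMO of partner B at B3LYP-D3(BJ)/def2-SVP, 5.4 eV, is smaller than the gap from the HOMO of partner B to the LUMO of partner A at B3LYP-D3(BJ)/def2-SVP, 6.1 eV.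

What does it take to bring the partners into the shape of the saddle point? The electronic distortion energy of partner B at B3LYP-D3(BJ)/def2-SVP in the gas phase, 11.1 kcal/mol, is smaller than that of partner A, 17.7 kcal/mol. Distortion and attraction meet in one account: the 17.7 kcal/mol of electronic energy to distort partner A, the 11.1 kcal/mol of electronic energy to distort partner B and the electronic interaction energy of -22.0 kcal/mol between them add up to the barrier of 6.8 kcal/mol in electronic energy above the separated molecules at B3LYP-D3(BJ)/def2-SVP in the gas phase.

Where does the step end? It runs on to the product, with a reaction energy of -37.1 kcal/mol in free energy (harmonic, 1 atm) between the minima at the two ends of the path at ωB97M-V/def2-TZVP//B3LYP-D3(BJ)/def2-SVP in the gas phase.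

How high, then, is the climb? The calculation arrives at a 23.0 kcal/mol barrier in free energy (harmonic, 1 atm) above the complex of the two partners at ωB97M-V/def2-TZVP//B3LYP-D3(BJ)/def2-SVP in the gas phase. The blind forecast of 19.0 kcal/mol for the barrier in free energy (harmonic, 1 atm) above the complex of the two partners at ωB97M-V/def2-TZVP//B3LYP-D3(BJ)/def2-SVP in the gas phase came out 4.0 kcal/mol too low.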